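Chloro member: `O=c1o[cH:6][cH:3][cH:5][cH:8]1.CC(=O)/[CH:4]=[CH:9]/Cl>>CC(=O)[C@@H:4]1[C@H:8]2C(=O)O[C@H:6]([CH:3]=[CH:5]2)[C@H:9]1Cl`

Trifluoromethyl member: `O=c1o[cH:6][cH:3][cH:5][cH:8]1.CC(=O)/[CH:4]=[CH:9]/C(F)(F)F>>CC(=O)[C@H:4]1[C@@H:8]2C(=O)O[C@@H:6]([CH:3]=[CH:5]2)[C@@H:9]1C(F)(F)F`

The two reactions shown share their class: either one, taken from left to right as drawn, is a Diels-Alder reaction of a 2-pyrone with an alkene.

The single change between the two structures: the chloro member has a chlorine atom on C9, and the trifluoromethyl member has a trifluoromethyl group there. The left-hand side of each reaction holds two separate molecules. One is the same pyrone in both members, a six-membered ring of five carbons and one oxygen, with a carbonyl oxygen on the carbon next to the ring oxygen. The other is an alkene with an acetyl group on C4, the changed group on C9, and a double bond between those two carbons. The right-hand side of each reaction holds one bicyclic molecule. Two bonds form, the same in both members: C8-C4 and C6-C9. The product has a new six-membered all-carbon ring, bridged by the lactone unit. C4-C9 drops to a single bond, as do C8-C5 and C3-C6, and C5-C3 rises to a double bond. The changed group stands directly on C9, an atom whose bonds change. On the left-hand side, C9 is an alkene carbon. On the right-hand side, it is a ring carbon bonded to C4 and C6. In the chloro member, chlorine itself is bonded to C9. In the trifluoromethyl member, the group's carbon is bonded to C9 and carries the three fluorine atoms.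

One definition serves both members: right-hand side less left-hand side, taken between the separate, relaxed molecules of the two sides; in the solvent model no structure is relaxed again: reactants and products stand as optimised in the gas phase; lower means more negative or less positive, and a lower member is named only where the two differ by more than 1.0 kcal/mol; only the medium changes; the reaction energies stay electronic and at B3LYP-D3(BJ)/def2-SVP.

Taken in the gas phase, the reaction energy is -23.9 kcal/mol in the chloro member's case and -27.5 kcal/mol in the trifluoromethyl member's: a difference of 3.6 kcal/mol, and the trifluoromethyl member lies lower.

For the reaction energy in a conductor-like polarizable continuum model of toluene the calculation returns -23.8 kcal/mol for the chloro member and -27.3 kcal/mol for the trifluoromethyl member: the trifluoromethyl member is lower in reaction energy by 3.5 kcal/mol.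

Run the trifluoromethyl member's reaction forwards and the chloro member's backwards, on paper: the energy of that exchange is the trifluoromethyl member's reaction energy less the chloro member's.

Putting the conductor-like model of toluene in place of the gas phase shifts the chloro member's reaction energy by +0.1 kcal/mol and the trifluoromethyl member's by +0.2 kcal/mol: the difference goes from -3.6 kcal/mol to -3.5 kcal/mol, a change of 0.1 kcal/mol.

For this class the count runs over 168 pairs, which draw on 123 reactions: a pair's difference changes by a median of 0.2 kcal/mol, against 0.5 kcal/mol for a reaction energy alone, both as sizes; in eight pairs out of ten the change is 0.4 kcal/mol or less; 118 pairs can be ranked in the gas phase, and in the conductor-like model of toluene the ranking is unchanged in 115, reversed in none and lost, as too close, in 3; this pair was itself counted for the class.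

For one more pair from the class, the difference in the gas phase serves as the estimate in the conductor-like model of toluene, to within 0.4 kcal/mol eight times out of ten; the lower member stays the lower in 115 of 118 pairs that can be ranked; single reaction energies are shifted at least twice as much, 0.5 kcal/mol against 0.2 kcal/mol in the median; the accuracy of the continuum model is not what these counts test.

Held against that rule, this pair's difference changes by 0.1 kcal/mol, within the rule's 0.4 kcal/mol; the trifluoromethyl member stays the lower member, in the gas phase and in the conductor-like model of toluene.

How often such an estimate holds was counted on some computed cases of the class; for further cases it may hold less often.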